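How far off was a forecast made from the drawn structures alone, item by item?

Let us start with what the forecaster had. It could see the structures, the bonds that change, the level, the medium and what was asked, and it could see no number of the calculation. Here is the step as it saw it: `C/[N+:9]([CH2-:4])=[CH:3]\[C:5](C)=O.C[C:2](CO)=[CH2:8]>>C[N:9]1[CH2:4][CH2:8][C@@:2](C)(CO)[C@H:3]1[C:5](C)=O`

The step drawn here, read from left to right, is a 1,3-dipolar cycloaddition of an azomethine ylide to an alkene.

To be exact about the players, partner A is `[CH2-:4]/[N+:9](C)=[CH:3]/[C:5](C)=O`, which bears C3, C4, C5 and N9, and partner B is `[CH2:8]=[C:2](C)CO`, which bears C2 and C8. Now read the drawing slowly. In partner A, C4 is a methylene end on N9, and C3 bears the acetyl group through C5. In partner B, the double bond joins C2 and C8. C2 carries a methyl and a hydroxymethyl group, and C8 is a bare methylene end. Two bonds form, C3-C2 and C4-C8, and C2-C8 and C3-N9 each drop to a single bond. The product `CC(=O)[C@H]1N(C)CC[C@@]1(C)CO` holds a ring of five atoms.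

From there the forecaster worked forward. It reasoned that C4 would carry most of the negative charge of the ylide and would be the more nucleophilic end. It expected C4 to seek C8, the more accessible alkene carbon. The forecaster thought that the acetyl group should draw charge away from C3 and leave it the less reactive end. C2 should become a quaternary centre, and that should delay its bond to C3. From these structures one would expect C4-C8 to be well advanced at the transition state, while C3-C2 would still trail.

The barrier came next. The forecaster judged that an alkene without an electron-withdrawing group would give only a moderate orbital match with the ylide. It reasoned that this should push the barrier up. The forecaster concluded that the transition state would be central, since one bond should be largely formed and the other only beginning.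

Now take the calculation, one item at a time. Its saddle point carries a single imaginary frequency of 342i cm-1. The geometry there has C4-C8 measuring 2.16 Å at the transition state. The forecast of 2.15 Å for C4-C8 is 0.01 Å shorter than the calculated value and counts as a hit. Turning to the other new bond, the optimised structure has C3-C2 measuring 2.66 Å. The forecast of 2.50 Å for C3-C2 is 0.16 Å shorter than the calculated value. In the finished ring stand C3-C2 measuring 1.59 Å at the product end of the path and C4-C8 measuring 1.54 Å.

Energies come next, and one convention covers them: here the level is PBE0-D3(BJ)/def2-TZVP//B3LYP-D3(BJ)/def2-SVP in the gas phase, energies are told in electronic energy with zero-point energy and a barrier is measured from the complex of the two partners, save where something else is named. In the calculation the climb comes out as a barrier of 12.5 kcal/mol at PBE0-D3(BJ)/def2-TZVP//B3LYP-D3(BJ)/def2-SVP in the gas phase, in electronic energy with zero-point energy, above the complex of the two partners. The blind forecast of 13.0 kcal/mol for the barrier in electronic energy with zero-point energy above the complex of the two partners at PBE0-D3(BJ)/def2-TZVP//B3LYP-D3(BJ)/def2-SVP in the gas phase lies 0.5 kcal/mol over the calculated value and counts as a hit. For the step as a whole, the computed value is a -35.3 kcal/mol reaction energy at PBE0-D3(BJ)/def2-TZVP//B3LYP-D3(BJ)/def2-SVP in the gas phase, in electronic energy with zero-point energy, between the minima at the two ends of the path. Reshaping the partners for the saddle point has its price, and the electronic distortion energy of partner A at B3LYP-D3(BJ)/def2-SVP in the gas phase, 10.9 kcal/mol, and that of partner B, 11.2 kcal/mol, are about the same. Once reshaped, the two meet with an electronic interaction energy of -25.0 kcal/mol between the two distorted partners at the transition state at B3LYP-D3(BJ)/def2-SVP in the gas phase.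

For the last yardstick, the bond orders are of Wiberg's kind, in the IAO basis and the charges are IAO charges, at B3LYP-D3(BJ)/def2-SVP. The new bonds stand at C4-C8 with a bond order of 0.40 at the transition state and C3-C2 with a bond order of 0.19. The bonds already present in the partners show C2-C8 with a bond order of 1.53, C3-C5 with a bond order of 1.25 and C4-N9 with a bond order of 1.36. Put as progress, C4-C8 has covered 40% of the way to its product bond order, and C3-C2 has covered 20% of the way to its product bond order. On average the two forming bonds stand at 30% of their change in bond order. The motion across the saddle point has its own division, and of the stretching of the two forming bonds in the imaginary mode, C4-C8 makes up 74%.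

That brings us to the place of the transition state on the path: the blind forecast that the transition state would be central does not hold: this is an early transition state.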